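`Cl[c:3]1o[cH:4][cH:1][cH:6]1.C[C:8](C=O)=[CH2:7]`

Student: How high is the barrier for this cycloaddition, and how does the number depend on the level at which it is evaluated?

Tutor: Start with the ring of six reacting atoms at the saddle point: C3, C6, C1 and C4 from the furan, C7 and C8 from the alkene. The furan is `Cl[c:3]1o[cH:4][cH:1][cH:6]1`, with chlorine on C3 and the ring oxygen joining C3 to C4. Its partner is `C[C:8](C=O)=[CH2:7]`, in which C8 carries a methyl group and the aldehyde group, and C7 is the methylene end. Two bonds form, C3-C8 and C4-C7. Inside the furan, C3-C6 drops to a single bond and C1-C4 drops to a single bond, while C6-C1 rises to a double bond. In the alkene, C8-C7 drops to a single bond. The product `C[C@:8]1(C=O)[C@:3]2(Cl)O[C@@H:4]([CH:1]=[CH:6]2)[CH2:7]1` keeps the oxygen as a bridge between C3 and C4. The saddle point that was located is endo, with the aldehyde partner s-cis.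

The saddle point and the minima on both sides were optimised at B3LYP-D3(BJ)/def2-SVP; every other level is a single point on those structures. A word on conventions comes next: energies are given in electronic energy at B3LYP-D3(BJ)/def2-SVP in the gas phase, unless something else is named, and a barrier is counted from the separated molecules. How high is the climb at the geometry's own level, and what is the energy of the product side? The optimisation yields a barrier in electronic energy above the separated molecules at B3LYP-D3(BJ)/def2-SVP in the gas phase that comes to 13.1 kcal/mol. Beside it stands a -8.7 kcal/mol reaction energy in electronic energy between the separate, relaxed molecules of the two sides at B3LYP-D3(BJ)/def2-SVP in the gas phase.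

What does the next level, B3LYP-D3(BJ)/6-31G(d), give on these structures? Here the calculation finds a barrier in electronic energy above the separated molecules at B3LYP-D3(BJ)/6-31G(d)//B3LYP-D3(BJ)/def2-SVP in the gas phase that comes to 13.0 kcal/mol, and in electronic energy in the gas phase, the change from B3LYP-D3(BJ)/def2-SVP to B3LYP-D3(BJ)/6-31G(d)//B3LYP-D3(BJ)/def2-SVP moves the barrier, counted from the separated molecules, by 0.1 kcal/mol, which counts as about the same. The reaction side comes out as a -10.2 kcal/mol reaction energy in electronic energy between the separate, relaxed molecules of the two sides at B3LYP-D3(BJ)/6-31G(d)//B3LYP-D3(BJ)/def2-SVP in the gas phase.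

Now the three remaining single points, one name at a time. What does PBE0-D3(BJ)/def2-TZVP say? It returns a barrier in electronic energy above the separated molecules at PBE0-D3(BJ)/def2-TZVP//B3LYP-D3(BJ)/def2-SVP in the gas phase that comes to 14.1 kcal/mol; in electronic energy in the gas phase, the change from B3LYP-D3(BJ)/def2-SVP to PBE0-D3(BJ)/def2-TZVP//B3LYP-D3(BJ)/def2-SVP moves the barrier, counted from the separated molecules, by 1.0 kcal/mol, which counts as about the same. With it goes a -12.8 kcal/mol reaction energy in electronic energy between the separate, relaxed molecules of the two sides at PBE0-D3(BJ)/def2-TZVP//B3LYP-D3(BJ)/def2-SVP in the gas phase.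

And M06-2X/def2-TZVP? This single point has a barrier in electronic energy above the separated molecules at M06-2X/def2-TZVP//B3LYP-D3(BJ)/def2-SVP in the gas phase that comes to 19.5 kcal/mol, and in electronic energy in the gas phase, the change from B3LYP-D3(BJ)/def2-SVP to M06-2X/def2-TZVP//B3LYP-D3(BJ)/def2-SVP raises the barrier, counted from the separated molecules, by 6.4 kcal/mol. For the two sides it has a -9.3 kcal/mol reaction energy in electronic energy between the separate, relaxed molecules of the two sides at M06-2X/def2-TZVP//B3LYP-D3(BJ)/def2-SVP in the gas phase.

One name remains. Its single point comes with a barrier in electronic energy above the separated molecules at ωB97X-D/def2-TZVP//B3LYP-D3(BJ)/def2-SVP in the gas phase that comes to 21.0 kcal/mol and a -9.2 kcal/mol reaction energy in electronic energy between the separate, relaxed molecules of the two sides at ωB97X-D/def2-TZVP//B3LYP-D3(BJ)/def2-SVP in the gas phase. Against the geometry's own level, in electronic energy in the gas phase, the change from B3LYP-D3(BJ)/def2-SVP to ωB97X-D/def2-TZVP//B3LYP-D3(BJ)/def2-SVP raises the barrier, counted from the separated molecules, by 7.8 kcal/mol.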